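How much of the new ring is already bonded at the saddle point of the step `[CH:3]#[N+:6][NH-:2].C[C:4](C)=[CH:9]C1OCCO1>>C[C:4]1(C)[NH:2][N:6]=[CH:3][C@H:9]1C1OCCO1`? As drawn, from left to right, this step is a 1,3-dipolar cycloaddition of a nitrile imine to an alkene. Partner A is `[CH:3]#[N+:6][NH-:2]`, which bears N2, C3 and N6, and partner B is `C[C:4](C)=[CH:9]C1OCCO1`, which bears C4 and C9.

In partner A, C3 carries one hydrogen and a triple bond to N6, N6 bears the formal positive charge, and N2 bears one hydrogen and the formal negative charge. In partner B, C4 carries two methyl groups, and C9 carries one hydrogen and a five-membered ring of three carbons and two oxygens. Reading the two sides against each other, two bonds form, C3-C9 and N2-C4, and these close a ring of five atoms made up of C3, N6, N2, C4 and C9. C9-C4 drops to a single bond, and C3-N6 drops to a double bond. The drawn product joins N2 to the carbon with the two methyl groups and C3 to the carbon with the oxygen ring.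

Several questions stay open from the drawing. How long are the two forming bonds at the saddle point, and how much bond order has each acquired? Which partner gives electrons to the other? What does each partner pay to reach its shape at the saddle point? How high is the climb, and where does the step end?

The saddle point, with a single imaginary frequency of 362i cm-1, shows C3-C9 at 2.29 Å and N2-C4 at 2.48 Å at the transition state. The finished ring has C3-C9 measuring 1.52 Å at the product end of the path and N2-C4 measuring 1.49 Å. Bond orders put a measure on the same two contacts. The charges are IAO charges and the bond orders are of Wiberg's kind, in the IAO basis, at B3LYP-D3(BJ)/def2-SVP. The bond order of C3-C9 at the transition state, 0.25, is larger than that of N2-C4, 0.19. Along the way to the ring, C3-C9 has covered 25% of the way to its product bond order at the transition state, and N2-C4 has covered 20% of the way to its product bond order. The two forming bonds have made 23% of their change in bond order on average, and the saddle point is early. Among the bonds already present in the partners, the saddle point has C3-N6 with a bond order of 2.12 at the transition state, C9-C4 with a bond order of 1.60 and N6-N2 with a bond order of 1.46. Along the path the bonds change in one stage.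

Which partner gives electrons? On the orbital side, the gap from the HOMO of partner B to the LUMO of partner A at B3LYP-D3(BJ)/def2-SVP, 6.0 eV, is smaller than the gap from the HOMO of partner A to the LUMO of partner B at B3LYP-D3(BJ)/def2-SVP, 6.8 eV. For the charge carried by each whole partner, the calculation places a net charge of -0.01 e on partner A at the transition state and a net charge of 0.01 e on partner B at the transition state.

The setting, unless another is named: electronic energy with zero-point energy, ωB97X-D/def2-SVP//B3LYP-D3(BJ)/def2-SVP, the gas phase, with a barrier measured from the separated molecules. How high is the climb from the two partners? The calculation arrives at a barrier that comes to 7.4 kcal/mol above the separated molecules, in electronic energy with zero-point energy at ωB97X-D/def2-SVP//B3LYP-D3(BJ)/def2-SVP in the gas phase. What does the saddle point ask of each partner in bending? The 11.5 kcal/mol of electronic energy to distort partner A, the 5.3 kcal/mol of electronic energy to distort partner B and the electronic interaction energy of -13.4 kcal/mol between them add up to the barrier of 3.4 kcal/mol in electronic energy above the separated molecules at B3LYP-D3(BJ)/def2-SVP in the gas phase. Where does the step end? The drawn product comes with a -68.6 kcal/mol reaction energy between the separate, relaxed molecules of the two sides, in electronic energy with zero-point energy at ωB97X-D/def2-SVP//B3LYP-D3(BJ)/def2-SVP in the gas phase. For steps of this kind the more reliable ωB97M-V/def2-TZVP puts the reaction energy about 4 kcal/mol higher than ωB97X-D/def2-SVP does, which would make it about -65 kcal/mol with zero-point energy for this step.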